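Let us put the step on the board, `CO[C:9]1=[N:7][C@@H:6](Br)[CH2:2]1>>CO[C:9](/[N:7]=[CH:6]\Br)=[CH2:2]`, and begin with the bonds. C2-C6 has to break. C2-C9 rises to a double bond, N7-C6 rises to a double bond, and C9-N7 drops to a single bond. Nothing on the drawing forms between two atoms that were unbonded.

Now we look at what the atoms carry. The reactant has a four-membered ring. The methoxy group stands on C9 and the bromine on C6, and C2 is the methylene of the ring. On the right of the arrow there is an open chain, with C2 as a methylene end on C9, and C6 still holding its bromine. One molecule goes in and one comes out.

As drawn, from left to right, this step is a four-electron ring opening of a 1-azetine.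

What do we want to know about this step? How high is the saddle point between these two structures? From which point do we count that height? What becomes of the number when the same geometries go to other levels? And where does the step end, relative to where it began?

Before any height goes on the board, we fix our terms: the level is ωB97M-V/def2-TZVP//B3LYP-D3(BJ)/def2-SVP in the gas phase and the energies are given in electronic energy, unless something else is named; a barrier is counted from the reactant at its lowest located minimum.

For this saddle point the calculation finds a barrier in electronic energy above the reactant at its lowest located minimum at ωB97M-V/def2-TZVP//B3LYP-D3(BJ)/def2-SVP in the gas phase that comes to 47.5 kcal/mol.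

The path itself also ends in a minimum on the reactant side, and that is a starting point in its own right. From that zero we write down a barrier in electronic energy above the minimum at the reactant end of the path at ωB97M-V/def2-TZVP//B3LYP-D3(BJ)/def2-SVP in the gas phase that comes to 47.5 kcal/mol.

Next comes the level. We keep the geometries as they stand and change only the method behind the energy. Side by side, on the geometries optimised at B3LYP-D3(BJ)/def2-SVP, the saddle point's and those of the minima on both sides, the barrier in electronic energy above the reactant at its lowest located minimum in the gas phase comes to 42.4 kcal/mol at B3LYP-D3(BJ)/def2-SVP, 48.9 kcal/mol at M06-2X/6-31G(d), 46.1 kcal/mol at PBE0-D3(BJ)/def2-TZVP, 48.5 kcal/mol at ωB97X-D/def2-TZVP and 47.5 kcal/mol at ωB97M-V/def2-TZVP.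

We now take each of three levels against the one that made the geometries. Starting with the smallest basis on the list of single points, in electronic energy in the gas phase, the change from B3LYP-D3(BJ)/def2-SVP to M06-2X/6-31G(d)//B3LYP-D3(BJ)/def2-SVP raises the barrier, counted from the reactant at its lowest located minimum, by 6.5 kcal/mol. Then, in electronic energy in the gas phase, the change from B3LYP-D3(BJ)/def2-SVP to PBE0-D3(BJ)/def2-TZVP//B3LYP-D3(BJ)/def2-SVP raises the barrier, counted from the reactant at its lowest located minimum, by 3.8 kcal/mol. And for the third, in electronic energy in the gas phase, the change from B3LYP-D3(BJ)/def2-SVP to ωB97X-D/def2-TZVP//B3LYP-D3(BJ)/def2-SVP raises the barrier, counted from the reactant at its lowest located minimum, by 6.1 kcal/mol.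

Now the other end of the path, the open chain with its two double bonds.

The path ends with a reaction energy in electronic energy between the minima at the two ends of the path at B3LYP-D3(BJ)/def2-SVP in the gas phase that comes to 2.6 kcal/mol.

The step closes with a reaction energy in electronic energy between the minima at the two ends of the path at ωB97M-V/def2-TZVP//B3LYP-D3(BJ)/def2-SVP in the gas phase that comes to 10.2 kcal/mol.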